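In `FC(F)(F)[C:4]([CH:6]=[CH2:8])=[CH2:9]` the trifluoromethyl group sits on C4, which is doubly bonded to the methylene end C9, while the other methylene end, C8, is doubly bonded to C6. In `C[C:7](C)=[CH:2][N+](=O)[O-]` C7 carries two methyl groups, and C2 carries the nitro group and a hydrogen.

What does the drawing ask of these two molecules? The step as drawn is `FC(F)(F)[C:4]([CH:6]=[CH2:8])=[CH2:9].C[C:7](C)=[CH:2][N+](=O)[O-]>>C[C:7]1(C)[CH2:9][C:4](C(F)(F)F)=[CH:6][CH2:8][C@H:2]1[N+](=O)[O-]`.

As drawn, from left to right, this step is a Diels-Alder reaction.

Two bonds form, C8-C2 and C9-C7, and a ring of six carbons closes in the product. C6-C4 rises to a double bond. C4-C9 drops to a single bond, C8-C6 drops to a single bond, and C2-C7 drops to a single bond. The trifluoromethyl group stays on C4, the nitro group on C2, and the two methyl groups on C7.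

Where do the structures of the path come from? The saddle point and the minima on both sides were optimised at B3LYP-D3(BJ)/def2-SVP, and every other level named below is a single point on those geometries. At the saddle point the reacting atoms form a ring of six atoms, and the transition state is endo, with the nitro group as the reference group.

How high is the barrier of this step, and what does each level make of it? Unless something else is named, barriers are counted from the separated molecules and given in electronic energy, in the gas phase, at B3LYP-D3(BJ)/def2-SVP. The step has a 13.7 kcal/mol barrier at B3LYP-D3(BJ)/def2-SVP in the gas phase, in electronic energy, above the separated molecules. A single point at the next level gives a 12.3 kcal/mol barrier at PBE0-D3(BJ)/def2-SVP//B3LYP-D3(BJ)/def2-SVP in the gas phase, in electronic energy, above the separated molecules. Next in the series stands a 16.2 kcal/mol barrier at PBE0-D3(BJ)/def2-TZVP//B3LYP-D3(BJ)/def2-SVP in the gas phase, in electronic energy, above the separated molecules. After that comes a 17.6 kcal/mol barrier at ωB97X-D/def2-SVP//B3LYP-D3(BJ)/def2-SVP in the gas phase, in electronic energy, above the separated molecules. The series closes with a 20.0 kcal/mol barrier at ωB97X-D/6-311+G(d,p)//B3LYP-D3(BJ)/def2-SVP in the gas phase, in electronic energy, above the separated molecules.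

What energy separates the two sides of the drawing? The step has a -49.3 kcal/mol reaction energy at B3LYP-D3(BJ)/def2-SVP in the gas phase, in electronic energy, between the separate, relaxed molecules of the two sides. The next single point gives a -59.3 kcal/mol reaction energy at PBE0-D3(BJ)/def2-SVP//B3LYP-D3(BJ)/def2-SVP in the gas phase, in electronic energy, between the separate, relaxed molecules of the two sides. Next in the series stands a -52.2 kcal/mol reaction energy at PBE0-D3(BJ)/def2-TZVP//B3LYP-D3(BJ)/def2-SVP in the gas phase, in electronic energy, between the separate, relaxed molecules of the two sides. After that comes a -57.8 kcal/mol reaction energy at ωB97X-D/def2-SVP//B3LYP-D3(BJ)/def2-SVP in the gas phase, in electronic energy, between the separate, relaxed molecules of the two sides. The series closes with a -52.7 kcal/mol reaction energy at ωB97X-D/6-311+G(d,p)//B3LYP-D3(BJ)/def2-SVP in the gas phase, in electronic energy, between the separate, relaxed molecules of the two sides.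

Which way, and by how much, does each barrier stand from that of the geometry's own level? Taking the levels in the same sequence, with B3LYP-D3(BJ)/def2-SVP as the reference, PBE0-D3(BJ)/def2-SVP//B3LYP-D3(BJ)/def2-SVP gives a barrier, counted from the separated molecules, that is 1.4 kcal/mol lower, in electronic energy in the gas phase. For the next level in the series, with B3LYP-D3(BJ)/def2-SVP as the reference, PBE0-D3(BJ)/def2-TZVP//B3LYP-D3(BJ)/def2-SVP gives a barrier, counted from the separated molecules, that is 2.5 kcal/mol higher, in electronic energy in the gas phase. Turning to the third single point, with B3LYP-D3(BJ)/def2-SVP as the reference, ωB97X-D/def2-SVP//B3LYP-D3(BJ)/def2-SVP gives a barrier, counted from the separated molecules, that is 3.9 kcal/mol higher, in electronic energy in the gas phase. For the final one, with B3LYP-D3(BJ)/def2-SVP as the reference, ωB97X-D/6-311+G(d,p)//B3LYP-D3(BJ)/def2-SVP gives a barrier, counted from the separated molecules, that is 6.3 kcal/mol higher, in electronic energy in the gas phase.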